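The question: which bonds change between the named atoms in `C[N+:4](C)([CH2-:8])[CH2:3][CH2:1]C1CCC1>>C[N:4](C)[CH3:8].C1CC([CH:1]=[CH2:3])C1`, and how far is the barrier of this step corrected? In the reactant `[CH2-:8][N+:4](C)(C)[CH2:3][CH2:1]C1CCC1`, N4 bears the formal positive charge and four carbon substituents: two methyl groups, C8 and C3. C8 is a methylene carbon with the formal negative charge, joined to N4 alone. C3 is a methylene carbon that links N4 to C1. C1 carries H1, a second hydrogen and a cyclobutyl group.

As drawn, from left to right, this step is an alpha',beta elimination of a free ammonium ylide over five centres, the ylide carbon taking the beta hydrogen, giving an alkene and a tertiary amine.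

Here C8 is the ylide carbon and H1 the beta hydrogen. The H1-C8 bond forms, the H1-C1 bond breaks, and the C3-N4 bond breaks as well. The C1-C3 bond rises to a double bond. The products are the tertiary amine `C[N:4](C)[CH3:8]`, in which N4 is neutral and C8 is a methyl carbon bearing the former H1, and the alkene `[CH2:3]=[CH:1]C1CCC1`, in which C1 bears the cyclobutyl group and one hydrogen and C3 is a terminal methylene carbon.

B3LYP-D3(BJ)/def2-SVP, gas phase, for energies, geometries and harmonic frequencies alike; in this class one molecule passes through the saddle point, and both barriers count from the reactant at its lowest located minimum. At absolute zero the vibrations still hold energy, the zero-point energy; its change up to the saddle point corrects the electronic barrier. A barrier of 4.9 kcal/mol with zero-point energy stands beside this step's electronic barrier of 6.8 kcal/mol: the correction is -1.9 kcal/mol. A median correction of -3.2 kcal/mol comes from 35 counted steps of the class; the range -4.0 kcal/mol to -1.6 kcal/mol covers four of five; the step told here lies inside that range. A margin of 1.6 kcal/mol around the electronic barrier less 3.2 kcal/mol took in at least four in five of these steps: keep it for a further step. The rule's answer for this step is 3.6 kcal/mol, the calculated barrier 4.9 kcal/mol; they part by 1.3 kcal/mol: inside the margin. With the geometries unchanged, a better level, ωB97M-V/def2-TZVP, gives this step an electronic barrier of 15.7 kcal/mol.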